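`CC(C)[N:4]=[N+:5]=[N-:9].CN(C)[CH:2]=[CH2:6]`

The ring to watch is the one that the reacting atoms form at the saddle point, five atoms in all, N4, N5 and N9 of the azide with C2 and C6 of the alkene, in this step: `CC(C)[N:4]=[N+:5]=[N-:9].CN(C)[CH:2]=[CH2:6]>>CC(C)[N:4]1[N:5]=[N:9][C@H:2](N(C)C)[CH2:6]1`. The step drawn here, read from left to right, is a 1,3-dipolar cycloaddition of an azide to an alkene. Reading the drawing as a synthetic chemist, I see the isopropyl group on N4 and the dimethylamino group on C2, while C6 is the bare methylene end of the alkene. N5 carries the formal plus charge and N9, at the end of the azide chain, the formal minus charge. Two bonds form, N4-C6 and N9-C2. C6-C2 drops to a single bond and N4-N5 drops to a single bond. N5-N9 is drawn double on both sides. The drawn product is a five-membered ring.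

The saddle point and the minima on both sides were optimised at B3LYP-D3(BJ)/def2-SVP, and every other level here is a single point on those geometries. How high is the barrier? How far does that number differ from one level to the next? And what happens to the reaction energy?

Here the level is B3LYP-D3(BJ)/def2-SVP in the gas phase, energies are told in electronic energy and a barrier is measured from the separated molecules, save where something else is named. The starting figure for this step is a 17.6 kcal/mol barrier in electronic energy above the separated molecules at B3LYP-D3(BJ)/def2-SVP in the gas phase. Swap only the basis set and the result is a 21.6 kcal/mol barrier in electronic energy above the separated molecules at B3LYP-D3(BJ)/def2-TZVP//B3LYP-D3(BJ)/def2-SVP in the gas phase. A new functional on the original basis set gives a 21.9 kcal/mol barrier in electronic energy above the separated molecules at ωB97X-D/def2-SVP//B3LYP-D3(BJ)/def2-SVP in the gas phase. That same functional with a second basis set gives a 26.0 kcal/mol barrier in electronic energy above the separated molecules at ωB97X-D/def2-TZVP//B3LYP-D3(BJ)/def2-SVP in the gas phase. With a third basis set it gives a 22.9 kcal/mol barrier in electronic energy above the separated molecules at ωB97X-D/6-311+G(d,p)//B3LYP-D3(BJ)/def2-SVP in the gas phase. The remaining functional gives a 26.6 kcal/mol barrier in electronic energy above the separated molecules at M06-2X/def2-TZVP//B3LYP-D3(BJ)/def2-SVP in the gas phase.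

Now the other end of the step: what does the ring product come to against the two starting molecules? The level of the geometry gives a reaction energy of -23.1 kcal/mol in electronic energy between the separate, relaxed molecules of the two sides at B3LYP-D3(BJ)/def2-SVP in the gas phase. The swap of basis set gives a reaction energy of -16.4 kcal/mol in electronic energy between the separate, relaxed molecules of the two sides at B3LYP-D3(BJ)/def2-TZVP//B3LYP-D3(BJ)/def2-SVP in the gas phase. The new functional on the original basis set gives a reaction energy of -30.5 kcal/mol in electronic energy between the separate, relaxed molecules of the two sides at ωB97X-D/def2-SVP//B3LYP-D3(BJ)/def2-SVP in the gas phase. Its second basis set gives a reaction energy of -24.2 kcal/mol in electronic energy between the separate, relaxed molecules of the two sides at ωB97X-D/def2-TZVP//B3LYP-D3(BJ)/def2-SVP in the gas phase. Its third gives a reaction energy of -27.7 kcal/mol in electronic energy between the separate, relaxed molecules of the two sides at ωB97X-D/6-311+G(d,p)//B3LYP-D3(BJ)/def2-SVP in the gas phase. The remaining functional gives a reaction energy of -23.4 kcal/mol in electronic energy between the separate, relaxed molecules of the two sides at M06-2X/def2-TZVP//B3LYP-D3(BJ)/def2-SVP in the gas phase.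

Back to the barrier, and to the gap a planner has to carry in mind, taken in the same order. For the swap of basis set alone, with B3LYP-D3(BJ)/def2-SVP as the reference, B3LYP-D3(BJ)/def2-TZVP//B3LYP-D3(BJ)/def2-SVP gives a barrier, counted from the separated molecules, that is 4.0 kcal/mol higher, in electronic energy in the gas phase. For the new functional on the original basis set, with B3LYP-D3(BJ)/def2-SVP as the reference, ωB97X-D/def2-SVP//B3LYP-D3(BJ)/def2-SVP gives a barrier, counted from the separated molecules, that is 4.3 kcal/mol higher, in electronic energy in the gas phase. For its second basis set, with B3LYP-D3(BJ)/def2-SVP as the reference, ωB97X-D/def2-TZVP//B3LYP-D3(BJ)/def2-SVP gives a barrier, counted from the separated molecules, that is 8.4 kcal/mol higher, in electronic energy in the gas phase. For its third, with B3LYP-D3(BJ)/def2-SVP as the reference, ωB97X-D/6-311+G(d,p)//B3LYP-D3(BJ)/def2-SVP gives a barrier, counted from the separated molecules, that is 5.3 kcal/mol higher, in electronic energy in the gas phase. For the remaining functional, with B3LYP-D3(BJ)/def2-SVP as the reference, M06-2X/def2-TZVP//B3LYP-D3(BJ)/def2-SVP gives a barrier, counted from the separated molecules, that is 9.0 kcal/mol higher, in electronic energy in the gas phase.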